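Two bonds have to break in `C[C:4]1=[C:3](C(=O)C(F)(F)F)[N:8](C)[C:1](=[O:5])[C:9]1=O>>C[C:4](/[C:3](C(=O)C(F)(F)F)=[N:8]/C)=[C:9]=O.[C-:1]#[O+:5]`: N8-C1 and C1-C9. No new bond forms between atoms that were apart; everything else is a change of bond order among atoms already joined.

Start with the reactant. It is a five-membered ring made of C1, C9, C4, C3 and N8. C1 is a ring carbonyl carbon carrying O5, bonded to N8 on one side and to C9 on the other. C9 is a second carbonyl carbon, so the ring holds two carbonyl groups next to each other. C4 carries a methyl group, C3 carries a trifluoroacetyl group, N8 carries a methyl group, and C4 and C3 share the one carbon-carbon double bond of the ring.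

Cut N8-C1 and C1-C9, and C1 leaves the ring with O5 still on it. That fragment is carbon monoxide, `[C-:1]#[O+:5]`, and C1-O5 ends as its triple bond. What remains is an open chain, `C/[N:8]=[C:3](\C(=O)C(F)(F)F)[C:4](C)=[C:9]=O`. N8 is left one bond short, and N8-C3 rises to a double bond, which gives an imine with the methyl group still on N8. C3 now has its double bond to nitrogen, and C4-C3 drops to a single bond. C9 is also left one bond short, and C9-C4 rises to a double bond; with its oxygen still in place, that end of the chain is a ketene. The trifluoroacetyl group stays on C3 and the methyl group stays on C4. One ring becomes two molecules, and all these changes belong to the same step. How high is the barrier to that step?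

No structure was relaxed in a solvent: each number there rests on single points at the gas-phase geometries and is set against the gas phase; energies are electronic, at B3LYP-D3(BJ)/def2-SVP, the barrier counted from the minimum at the reactant end of the path; 0.5 kcal/mol or less counts as about the same.

The calculation gives this loss of carbon monoxide a barrier of 50.0 kcal/mol in the gas phase.

In acetonitrile the conductor-like model raises the barrier by 3.7 kcal/mol and SMD raises it by 5.4 kcal/mol.

In toluene the conductor-like model raises the barrier by 2.0 kcal/mol and SMD raises it by 3.6 kcal/mol.

Acetonitrile leaves the barrier 1.7 kcal/mol above where toluene leaves it, both in the conductor-like model.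

Charges are IAO charges.

The labelled atoms are the ring atoms C1, C3, C4, C9 and N8 as drawn, along with O5, the oxygen on C1; at them N8-C1 and C1-C9 break, N8-C3 and C9-C4 rise to double bonds, C4-C3 drops to a single bond, and C1-O5 ends as a triple bond.

At the transition state the labelled atoms bear about as much charge, signs aside, as at the reactant end of the path.

Of every 100 steps computed alike whose labelled atoms bear about as much charge, signs aside, at the transition state, acetonitrile in the conductor-like model lowers the barrier in 51, leaves it about the same in 33 and raises it in 16: this step is one of the 16 with the higher barrier; in SMD acetonitrile raises this step's barrier.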